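`C[C:2](=[C:8]=O)[CH:9](N)O`

Four atoms make up the ring in which the bonds change at the saddle point, C2, C8, C9 and H9, and the carbons carry those labels in the reaction as drawn: `C[C:2](=[C:8]=O)[CH:9](N)O>>C[CH:2]1[C:8](=O)[C:9]1(N)O`. In this step, as in every member of its class, a carbon-carbon bond forms, a carbon-hydrogen bond forms, a carbon-hydrogen bond breaks and a carbon-carbon double bond becomes a single bond; the members are steps that start from one molecule, all from a public data set and recomputed here. For the class it counts which bonds change and which of them share an atom, nothing else in the molecule; no member has more than 9 non-hydrogen atoms.

The starting molecule, `C[C:2](=[C:8]=O)[CH:9](N)O`, is an open-chain ketene. Its central carbon C8 carries the oxygen by one double bond and is joined to C2 by a second double bond. C2 bears a methyl group and is joined by a single bond to C9. C9 is a saturated carbon with three further substituents: an amino group, a hydroxyl group and the hydrogen H9. An amino group and a hydroxyl group on one carbon make C9 a hemiaminal centre.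

The C9-H9 bond breaks and the C2-H9 bond forms, a hydrogen shift between two directly bonded carbons. In the same step the C9-C8 bond forms, and C2-C8 drops to a single bond. The product, `C[CH:2]1[C:8](=O)[C:9]1(N)O`, is a cyclopropanone, and its new three-membered ring is made of C2, C8 and C9. C8 is the carbonyl carbon of that ring, C2 now bears the methyl group and the former H9, and C9 bears the amino and hydroxyl groups.

Measured from the minimum at the reactant end of the path, the two barriers share one level, B3LYP-D3(BJ)/def2-SVP, which also gave geometries and harmonic frequencies; the gas counts as ideal, 1 atm, 298.15 K; in this class one molecule passes through the saddle point. Three terms lead from the electronic barrier to the free energy of activation: zero-point energy, thermal enthalpy, and minus the temperature times the entropy, each as a change. This step has an electronic barrier of 77.1 kcal/mol; in free energy it stands at 73.9 kcal/mol: a correction of -3.2 kcal/mol. Counted over 53 of the class's steps, the correction has a median of -3.0 kcal/mol; the middle four fifths reach from -4.1 kcal/mol to -1.1 kcal/mol; the step told here lies inside that range. An estimate for a further step of the class: its electronic barrier with 3.0 kcal/mol taken off, give or take 1.9 kcal/mol; at least four counted steps in five bear that out. The rule's answer for this step is 74.1 kcal/mol, the calculated barrier 73.9 kcal/mol; they part by 0.2 kcal/mol: inside the margin.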